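Question: for the rearrangement `C[C:9]1=[C:3](N)O[CH2:7][C:8]1=[O:2]>>C[C:9](=[C:8]=[O:2])[C@:3]1(N)O[CH2:7]1`, what would a reader of the structures alone forecast for the barrier and the transition state, and what does the calculation give?

The forecaster thought at once of a shift of a saturated ring carbon. The drawn structures show what has to happen. In the reactant `C[C:9]1=[C:3](N)O[CH2:7][C:8]1=[O:2]` the methylene carbon C7 sits in a ring of five atoms, bonded to the ring oxygen on one side and to the carbonyl carbon C8 on the other. C3 carries the amino group and is bonded to the same ring oxygen. C7-C8 breaks and C7-C3 forms, so a ring of three atoms closes from C7, C3 and the oxygen between them. The ring of five atoms opens. C8-C9 rises to a double bond, and C3-C9 drops to a single bond. C8 then holds two cumulated double bonds in the product `C[C:9](=[C:8]=[O:2])[C@@:3]1(N)[CH2:7]O1`. The reacting atoms C7, C8, C9 and C3 form a ring of four atoms at the transition state.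

The forecaster reasoned that the reactant would lose the delocalization running from the amino group through C3-C9 into the carbonyl group as C3 turns tetrahedral. It reasoned that the product should be poorer in energy on two counts: a ring of three atoms would be built, and an ordinary ketone would be replaced by a ketene. The forecaster concluded that the step should be strongly uphill and the barrier correspondingly costly. The forecaster thought the amino group and the methyl group would help only slightly. From the uphill energy the forecaster inferred that the transition state should be late and product-like. It therefore expected C7-C8 to be well stretched there and C7-C3 to be already fairly short.

Now the geometry of the saddle point. The calculation places C7-C8 at 1.54 Å at the reactant end of the path, and the new bond ends as C7-C3 at 1.48 Å at the product end of the path. Between these ends the calculation gives C7-C3 at 1.81 Å and C7-C8 at 2.22 Å at the transition state. The saddle point has a single imaginary frequency of 600i cm-1, and the path runs in one stage.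

For what follows, charges are IAO charges and bond orders are Wiberg bond orders in the IAO basis, at B3LYP-D3(BJ)/def2-SVP. The calculation gives C7-C3 with a bond order of 0.46 at the transition state and C7-C8 with a bond order of 0.28. As a measure of position on the path, on average the two forming and breaking bonds stand at 59% of their change in bond order. The migrating carbon carries -0.10 e on C7 at the reactant end of the path and then -0.23 e on C7 at the transition state.

The question of height comes next. For the energies, the level is ωB97M-V/def2-TZVP//B3LYP-D3(BJ)/def2-SVP in the gas phase and the energies are given in electronic energy, unless something else is named; a barrier is counted from the minimum at the reactant end of the path. The calculation gives a reaction energy of 45.7 kcal/mol in electronic energy between the minima at the two ends of the path at ωB97M-V/def2-TZVP//B3LYP-D3(BJ)/def2-SVP in the gas phase. For the climb it gives a 77.3 kcal/mol barrier in electronic energy above the minimum at the reactant end of the path at ωB97M-V/def2-TZVP//B3LYP-D3(BJ)/def2-SVP in the gas phase.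

The verdicts go item by item. On the forming bond: the blind forecast of 1.95 Å for C7-C3 at the transition state came out 0.14 Å too long, which counts as a hit. On the breaking bond: the forecast of 2.15 Å for C7-C8 came out 0.07 Å too short, which counts as a hit. On the position of the saddle point: the blind forecast that the transition state would be late does not hold: the transition state is central. On the height: the blind forecast of 55.0 kcal/mol for the barrier in electronic energy above the minimum at the reactant end of the path at ωB97M-V/def2-TZVP//B3LYP-D3(BJ)/def2-SVP in the gas phase came out 22.3 kcal/mol too low.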